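Question: how high is the barrier of this step, and how does that number move with the kind of energy, the level of theory and the medium?

In the six-membered ring of `O=c1[cH:6][cH:1][cH:5][c:4](-c2ccccc2)o1`, C4 carries the phenyl group and is bonded to the ring oxygen, and C6 is bonded to the carbonyl carbon. In `[CH:9]#[C:2]Cl`, C2 carries the chlorine and C9 a hydrogen. The step as drawn is `O=c1o[c:4](-c2ccccc2)[cH:5][cH:1][cH:6]1.Cl[C:2]#[CH:9]>>O=C1O[C@@:4]2(c3ccccc3)[CH:5]=[CH:1][C@@H:6]1[C:2](Cl)=[CH:9]2`. The step drawn here, read from left to right, is a Diels-Alder reaction of a 2-pyrone with an alkyne. Two new bonds form, C6-C2 and C4-C9. In the ring, C1-C5 rises to a double bond, while C6-C1 and C5-C4 drop to single bonds, and in the alkyne, C2-C9 drops from a triple to a double bond.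

The forecaster reasoned that the pyrone ring must sacrifice its stabilisation. The forecaster judged the alkyne a poor partner with only a weak acceptor on it. The forecaster expected slight electronic help from the phenyl group. All of this should push the barrier up. For the overall energy, the forecaster reasoned that forming two bonds from the pi systems should release energy. It expected the lost ring stabilisation and the bicyclic lactone bridge to offset part of that.

Unless something else is named, an energy here is an electronic energy at ωB97M-V/def2-TZVP on geometries from B3LYP-D3(BJ)/def2-SVP in the gas phase, and a barrier is counted from the separated molecules. The calculation gives the step a 23.7 kcal/mol barrier in electronic energy above the separated molecules at ωB97M-V/def2-TZVP//B3LYP-D3(BJ)/def2-SVP in the gas phase. The blind forecast of 28.5 kcal/mol for the barrier in electronic energy above the separated molecules at ωB97M-V/def2-TZVP//B3LYP-D3(BJ)/def2-SVP in the gas phase was 4.8 kcal/mol too high.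

Now the kind of energy. Zero-point energy is the vibrational energy that a molecule keeps even at absolute zero. With this term included, the saddle point has a 24.2 kcal/mol barrier in electronic energy with zero-point energy above the separated molecules at ωB97M-V/def2-TZVP//B3LYP-D3(BJ)/def2-SVP in the gas phase. Enthalpy comes next, with a 23.5 kcal/mol barrier in enthalpy above the separated molecules at ωB97M-V/def2-TZVP//B3LYP-D3(BJ)/def2-SVP in the gas phase. Free energy brings a 36.2 kcal/mol barrier in free energy (harmonic, 1 atm) above the separated molecules at ωB97M-V/def2-TZVP//B3LYP-D3(BJ)/def2-SVP in the gas phase. Going from electronic energy to free energy (harmonic, 1 atm) at B3LYP-D3(BJ)/def2-SVP in the gas phase raises the barrier, counted from the separated molecules, by 12.5 kcal/mol. With the low modes treated in another way, the figure is a 36.4 kcal/mol barrier in free energy (low modes after Grimme, 1 atm) above the separated molecules at ωB97M-V/def2-TZVP//B3LYP-D3(BJ)/def2-SVP in the gas phase. A change of standard state gives a 34.3 kcal/mol barrier in free energy (harmonic, 1 M) above the separated molecules at ωB97M-V/def2-TZVP//B3LYP-D3(BJ)/def2-SVP in the gas phase, and with both changes the step has a 34.5 kcal/mol barrier in free energy (low modes after Grimme, 1 M) above the separated molecules at ωB97M-V/def2-TZVP//B3LYP-D3(BJ)/def2-SVP in the gas phase.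

The level of theory is the next thing to vary. Side by side, on the geometries optimised at B3LYP-D3(BJ)/def2-SVP, the saddle point's and those of the minima on both sides, the barrier in electronic energy above the separated molecules in the gas phase comes to 20.2 kcal/mol at B3LYP-D3(BJ)/def2-SVP, 21.4 kcal/mol at M06-2X/6-31G(d), 18.0 kcal/mol at PBE0-D3(BJ)/def2-SVP and 23.7 kcal/mol at ωB97M-V/def2-TZVP. Two of these can be read against the level of the geometries. In electronic energy in the gas phase, the change from B3LYP-D3(BJ)/def2-SVP to M06-2X/6-31G(d)//B3LYP-D3(BJ)/def2-SVP raises the barrier, counted from the separated molecules, by 1.2 kcal/mol. In electronic energy in the gas phase, the change from B3LYP-D3(BJ)/def2-SVP to PBE0-D3(BJ)/def2-SVP//B3LYP-D3(BJ)/def2-SVP lowers the barrier, counted from the separated molecules, by 2.2 kcal/mol.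

Continuum solvent models come last. Going from the gas phase to a conductor-like polarizable continuum model of acetonitrile at B3LYP-D3(BJ)/def2-SVP, in electronic energy, raises the barrier, counted from the separated molecules, by 1.2 kcal/mol. In the same solvent, a second model has it that going from the gas phase to the SMD (solvation model based on density) continuum model of acetonitrile at B3LYP-D3(BJ)/def2-SVP, in electronic energy, moves the barrier, counted from the separated molecules, by 0.4 kcal/mol, which counts as about the same. For a second solvent, going from the gas phase to a conductor-like polarizable continuum model of toluene at B3LYP-D3(BJ)/def2-SVP, in electronic energy, moves the barrier, counted from the separated molecules, by 0.7 kcal/mol, which counts as about the same. The other model of that solvent has it that going from the gas phase to the SMD (solvation model based on density) continuum model of toluene at B3LYP-D3(BJ)/def2-SVP, in electronic energy, moves the barrier, counted from the separated molecules, by 0.3 kcal/mol, which counts as about the same.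

Last comes where the step leads. The path closes with a reaction energy in electronic energy between the minima at the two ends of the path at ωB97M-V/def2-TZVP//B3LYP-D3(BJ)/def2-SVP in the gas phase that comes to -38.0 kcal/mol. The same path also shows a reaction energy in electronic energy between the minima at the two ends of the path at B3LYP-D3(BJ)/def2-SVP in the gas phase that comes to -31.7 kcal/mol. The step also has a reaction energy in electronic energy between the separate, relaxed molecules of the two sides at ωB97M-V/def2-TZVP//B3LYP-D3(BJ)/def2-SVP in the gas phase that comes to -42.3 kcal/mol. The blind forecast of -14.0 kcal/mol for the reaction energy in electronic energy between the separate, relaxed molecules of the two sides at ωB97M-V/def2-TZVP//B3LYP-D3(BJ)/def2-SVP in the gas phase was 28.3 kcal/mol too high.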